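`COc1ccccc1N1CCN(CCN(c2ccccn2)[C:5](=O)[C@@H:7]2[CH2:3][CH2:1][C@@H:8]([F:6])[CH2:2][CH2:4]2)CC1`

The part that moves is the carbon ring C7-C3-C1-C8-C2-C4, and your one-line question is a good one: what does this ring do, and what does the step cost? Here is the whole molecule: `COc1ccccc1N1CCN(CCN(c2ccccn2)[C:5](=O)[C@@H:7]2[CH2:3][CH2:1][C@@H:8]([F:6])[CH2:2][CH2:4]2)CC1`. The motion is a cyclohexane ring passing out of its chair. Every bond stays in place throughout. Read the drawing from the ring outward. C7 carries the carbonyl carbon C5, and across the ring C8 carries the fluorine F6. Beyond C5 sits an amide nitrogen bearing a pyridine ring and a short chain that leads to a piperazine ring, whose far nitrogen holds a benzene ring with a methoxy group. Both geometries and energies were obtained with OrbMol v2, a neural network potential. In the chair, C5 on C7 is axial and F6 on C8 is axial. Whether this chair is the lower of the two was not computed. From the chair the ring goes over to a boat-like form. The step ends short of the opposite chair, which was left out.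

A forecaster looked at the drawing alone and reasoned from it. The forecaster read the groups on C7 and C8 as lying trans, on opposite ring faces, which made this start the less favoured chair of the compound, with the carbonyl C5 pressed against axial hydrogens on the C1 and C2 side and F6 adding only mild strain. Taking the parent cyclohexane as a yardstick, the forecaster judged that leaving the chair eased the crowding around C5, as the substituents moved toward pseudo-equatorial positions in a twist form, and that this pulled both the barrier and the end point down a little. Against that, the forecaster weighed the antiparallel carbon–fluorine and amide dipoles, a mild gas-phase stabilisation of the chair that twisting partly gave up. The pyridine and the piperazine-bearing chain were set aside, as they lay far from the ring and could rotate, doing little beyond keeping the carbonyl plane clear of the ring hydrogens. The forecaster settled on a barrier a little under the parent value and a twist-boat well above the start, yet somewhat under the parent's twist-boat.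

Turn to the calculation. Barriers count from the first minimum, in gas-phase electronic energy. The path opens with a climb of 9.4 kcal/mol to the saddle point. The path started from a single initial conformer. Take the forecaster's call on the barrier first. For the barrier the forecast was 9.5 kcal/mol, 0.1 kcal/mol too high. The end of the step comes next. The step ends 5.6 kcal/mol above its start. On the end minus the start the forecaster named 4.2 kcal/mol, which is 1.4 kcal/mol too low. The second minimum is held in place by a return barrier of 3.8 kcal/mol. Last, follow the ring itself through the step. At the saddle point the ring's puckering amplitude comes to 0.58 Å; it is 0.55 Å in the chair and 0.76 Å in the boat-like form. The potential mimics ωB97M-V with def2-TZVPD.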